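Look at the reactant with me, `C[C:8](=O)[C:9](=O)/[C:7](C)=[CH:2]\N`, and read off what sits on the reacting atoms. C8 is a carbonyl carbon that bears a methyl group. C9 is the second carbonyl carbon, bonded to C8 on one side and to C7 on the other. C7 carries a methyl group and is doubly bonded to C2, and C2 carries a hydrogen and the amino group.

What must happen between reactant and product? In both channels C8-C2 forms and C9-C8 breaks. C9-C7 rises to a double bond and C7-C2 drops to a single bond. The four reacting atoms make a ring of four at the transition state. In the product C9 is the middle carbon of a ketene unit and C2 is a saturated carbon with four different groups. Channel 1 is written `C[C:8](=O)[C:9](=O)/[C:7](C)=[CH:2]\N>>C[C:8](=O)[CH:2](N)[C:7](C)=[C:9]=O`, with product `C[C:8](=O)[CH:2](N)[C:7](C)=[C:9]=O`. Channel 2 gives `C[C:8](=O)[C@@H:2](N)[C:7](C)=[C:9]=O`, where the arrangement at C2 is specified. The two channels are nonetheless one and the same reaction, which gives both enantiomers, and any gap between their numbers comes only from the shapes of the structures computed, not from the hand or stereo mark drawn.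

What would you say from the drawings alone? The forecaster reasoned that the reactant has no stereocentre and that its two sides at C2 should be mirror images. It reasoned that the two transition states would then be mirror images with equal energy. The forecaster thought that the amino and methyl groups could not tell one side from the other. It expected at most a trivial gap, which it thought might come from a turned methyl or amino group.

Now to the conventions, for you need them here: energies are given in electronic energy at B3LYP-D3/TZVP in the gas phase, unless something else is named, and a barrier is counted from the reactant as the data set optimised it on its own. The energies are the RGD1 data set's own, at B3LYP-D3/TZVP; the set assigned each saddle point to its reaction with a trained classifier and reports no path followed from any of them at a DFT level; bond orders and charges are ours, at B3LYP-D3(BJ)/def2-SVP on the data set's geometries. For everything about bonds and charges, the charges are IAO charges and the bond orders are of Wiberg's kind, in the IAO basis, at B3LYP-D3(BJ)/def2-SVP on the data set's geometries.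

Where does each saddle point stand? The calculation finds that the transition state is central in both channels, and the mean share of their change in bond order that the two forming and breaking bonds have made at the transition state of channel 1, 51%, and that at the transition state of channel 2, 48%, are about the same. On the two changing bonds of channel 1: at the transition state of channel 1, C9-C8 is further along than C8-C2. On how evenly the changes are shared out, the synchronicity at the transition state of channel 2, 0.72, is smaller than that at the transition state of channel 1, 0.82.

How do the product sides compare? According to the calculation, the reaction energy in electronic energy at B3LYP-D3/TZVP in the gas phase (between the molecules of the two sides, each as the data set optimised it on its own) on channel 1, 18.1 kcal/mol, and that on channel 2, 18.1 kcal/mol, are about the same.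

And how high are the barriers? On the two channels side by side: the blind forecast that the two barriers would come out about the same does not hold: the barrier in electronic energy at B3LYP-D3/TZVP in the gas phase (above the reactant as the data set optimised it on its own) on channel 2, 64.4 kcal/mol, is lower than that on channel 1, 82.4 kcal/mol. Mirror images do have equal energies; these barriers differ because the transition states computed have different shapes and are not mirror images. The calculation gives the difference directly: the barrier in electronic energy at B3LYP-D3/TZVP in the gas phase (above the reactant as the data set optimised it on its own) of channel 2 lies 18.0 kcal/mol below that of channel 1. On the size of that gap: the blind forecast of 0.3 kcal/mol for the gap between the two barriers in electronic energy at B3LYP-D3/TZVP in the gas phase (above the reactant as the data set optimised it on its own) came out 17.7 kcal/mol too small. The verdict of the calculation is that the transition state of channel 2 lies below that of channel 1, of the channels that the data set holds from this reactant; this ranks computed shapes for the same reaction and is not a choice between products.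

What sets the two transition states apart? Look at the charges on the ring atoms. For the ketene carbon the calculation finds that the charge on C9 at the transition state of channel 1, 0.28 e, is more negative than that at the transition state of channel 2, 0.33 e. For the carbon with the amino group, the charge on C2 at the transition state of channel 1, -0.09 e, is more negative than that at the transition state of channel 2, 0.05 e. For the migrating carbonyl carbon, the charge on C8 at the transition state of channel 1, 0.31 e, is more positive than that at the transition state of channel 2, 0.25 e. Does the charge on C8 go along with the barrier here?

In this pair the lower barrier in electronic energy at B3LYP-D3/TZVP in the gas phase goes with the less positive charge on C8 at the transition state.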